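`C[O:5][CH2:6][N:3]=[C:7]=N`

Let us start from the bonds. O5-C7 forms and C6-O5 breaks; those are the two events that the drawings demand. In the reactant `C[O:5][CH2:6][N:3]=[C:7]=N` the methoxy oxygen O5 sits on the methylene carbon C6, C6 is bonded to N3, and N3 is doubly bonded to C7, the central carbon of the cumulated unit. In the product `[H]/N=[C:7](/[N:3]=[CH2:6])[O:5]C` the methoxy group stands on C7. Along with that, C6-N3 rises to a double bond and N3-C7 drops to a single bond. So the methoxy group walks from one neighbour of N3 to the other, and N3 stays where it is.

We trace the reacting atoms on the board: O5, C6, N3, C7. At the saddle point these four atoms form a ring of four.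

What does it cost to pass the oxygen across in this way, and where does the product end lie against the reactant end? Before we write any energy, the convention: unless something else is named, an energy here is an electronic energy at B3LYP-D3(BJ)/def2-SVP in the gas phase, and a barrier is counted from the minimum at the reactant end of the path. For the climb to the saddle point the calculation finds a barrier of 53.5 kcal/mol in electronic energy above the minimum at the reactant end of the path at B3LYP-D3(BJ)/def2-SVP in the gas phase. Across the whole step we have a reaction energy of 2.4 kcal/mol in electronic energy between the minima at the two ends of the path at B3LYP-D3(BJ)/def2-SVP in the gas phase.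

Now we keep these optimised structures and ask how the same climb comes out at the other levels. We begin with the geometry's own level stripped of its dispersion term, which yields a barrier of 53.9 kcal/mol in electronic energy above the minimum at the reactant end of the path at B3LYP/def2-SVP//B3LYP-D3(BJ)/def2-SVP in the gas phase. Set against the starting value, going from B3LYP-D3(BJ)/def2-SVP to B3LYP/def2-SVP//B3LYP-D3(BJ)/def2-SVP, in electronic energy in the gas phase, moves the barrier, counted from the minimum at the reactant end of the path, by 0.4 kcal/mol, which counts as about the same.

Next on the board is a barrier of 58.3 kcal/mol in electronic energy above the minimum at the reactant end of the path at M06-2X/def2-TZVP//B3LYP-D3(BJ)/def2-SVP in the gas phase. Here going from B3LYP-D3(BJ)/def2-SVP to M06-2X/def2-TZVP//B3LYP-D3(BJ)/def2-SVP, in electronic energy in the gas phase, raises the barrier, counted from the minimum at the reactant end of the path, by 4.8 kcal/mol. The step itself comes with a reaction energy of 2.9 kcal/mol in electronic energy between the minima at the two ends of the path at M06-2X/def2-TZVP//B3LYP-D3(BJ)/def2-SVP in the gas phase.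

The remaining single points supply a barrier of 53.8 kcal/mol in electronic energy above the minimum at the reactant end of the path at ωB97M-V/def2-TZVP//B3LYP-D3(BJ)/def2-SVP in the gas phase, and for the step a reaction energy of 1.2 kcal/mol in electronic energy between the minima at the two ends of the path at ωB97M-V/def2-TZVP//B3LYP-D3(BJ)/def2-SVP in the gas phase. For this entry, going from B3LYP-D3(BJ)/def2-SVP to ωB97M-V/def2-TZVP//B3LYP-D3(BJ)/def2-SVP, in electronic energy in the gas phase, moves the barrier, counted from the minimum at the reactant end of the path, by 0.4 kcal/mol, which counts as about the same.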